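`C[C:2](=[O:9])/[C:6](c1ncco1)=[C:4](/C)[CH3:1]`

Let us begin with what is on the board. C2 carries a methyl group and the carbonyl oxygen O9. Next to it stands C6, which bears the oxazole ring and is joined by a double bond to C4. C4 carries two methyl groups. One of them is C1, and C1 holds the hydrogen we care about, H1. Written out, the reaction is `C[C:2](=[O:9])/[C:6](c1ncco1)=[C:4](/C)[CH3:1]>>C/[C:2]([OH:9])=[C:6](\c1ncco1)[C:4](C)=[CH2:1]`. The step drawn here, read from left to right, is a [1,5] sigmatropic shift of hydrogen from a methyl group, cis to the carbonyl group, to the oxygen of an enone or enal, giving a dienol.

What has to happen on the board? H1-O9 forms and H1-C1 breaks. C1-C4 rises to a double bond, and C6-C2 rises to a double bond. C4-C6 drops to a single bond, and C2-O9 drops to a single bond. Neither the oxazole ring nor the methyl group on C2 has a bond that changes as drawn.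

We take the blind forecast first. The forecaster reasoned that the hydrogen and the double bonds would shift in concert, with no intermediate and no hidden second stage along the path. The forecaster concluded that the breaking and forming bonds would change together. The forecaster argued that breaking a carbon-hydrogen bond of a methyl group, which it mistakenly called unactivated though it is allylic, and trading a ketone for an enol would make the step cost energy. It concluded that the transition state should be late, with the carbon-hydrogen bond stretched and the oxygen-hydrogen bond largely formed. It guessed a height for the barrier as well, from the structures alone.

Now we walk the path from the reactant end. For what comes, energies are given in electronic energy at B3LYP-D3(BJ)/def2-SVP in the gas phase and a barrier is counted from the minimum at the reactant end of the path, unless something else is named. For the bonds, the bond orders are of Wiberg's kind, in the IAO basis.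

We keep our eyes on H1, C1 and O9. The point at 1% of the stretch of the path in which the bonds change has an electronic energy at B3LYP-D3(BJ)/def2-SVP in the gas phase of 8.7 kcal/mol above the minimum at the reactant end of the path, with 1.87 Å for H1-O9 (bond order 0.04), 1.10 Å for H1-C1 (0.88).

Where does the transition state lie? 44% of the stretch of the path in which the bonds change lies before the transition state.

How high is it? The calculation gives a barrier of 28.3 kcal/mol above the minimum at the reactant end of the path, in electronic energy at ωB97M-V/def2-TZVP//B3LYP-D3(BJ)/def2-SVP in the gas phase. The path itself carries a barrier of 23.9 kcal/mol above the minimum at the reactant end of the path, in electronic energy at B3LYP-D3(BJ)/def2-SVP in the gas phase. The blind forecast of 32.0 kcal/mol for the barrier in electronic energy above the minimum at the reactant end of the path at B3LYP-D3(BJ)/def2-SVP in the gas phase was 8.1 kcal/mol too high.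

On the position of the saddle point, the blind forecast that the transition state would be late does not hold: the two forming and breaking bonds have made 52% of their change in bond order at the transition state, on average: by that measure (under 40% early, over 60% late) it is central; where it lies on the way, in per cent of the stretch, is another measure.

And the sequence at H1? H1-C1 and H1-O9 are about equally far along at the transition state. The blind forecast that the two bonds would change together along the path is left without a verdict here.

The forecast that the path would run in one stage holds: along the path the bonds change in one stage.

On the far side of the saddle point, the bonds to look at are H1-O9 and H1-C1. The point at 77% of the stretch of the path in which the bonds change has an electronic energy at B3LYP-D3(BJ)/def2-SVP in the gas phase of 13.9 kcal/mol above the minimum at the reactant end of the path, with 0.99 Å for H1-O9 (bond order 0.73), 1.74 Å for H1-C1 (0.11). At 77% of that stretch the path is not yet at its end: the energy there lies 6.9 kcal/mol above the minimum at the product end of the path. The calculation finds a reaction energy that comes to 7.0 kcal/mol between the minima at the two ends of the path, in electronic energy at B3LYP-D3(BJ)/def2-SVP in the gas phase.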